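`CC[C:4](=O)[O:5]/[CH:7]=[N:2]/c1cccc(F)c1`

In the reactant a propanoyl group sits on O5, and O5 is bonded in turn to C7, a carbon that carries one hydrogen and a double bond to N2. N2 bears an aryl ring with a fluorine in the meta position. The step as drawn is `CC[C:4](=O)[O:5]/[CH:7]=[N:2]/c1cccc(F)c1>>CC[C:4](=O)[N:2](c1cccc(F)c1)[CH:7]=[O:5]`. As drawn, from left to right, this step is a Mumm rearrangement. In the product N2 carries the propanoyl group, the aryl ring and a formyl group built from C7 and O5. N2-C4 forms and O5-C4 breaks, so C4 passes from oxygen to nitrogen and keeps its carbonyl oxygen and its ethyl group. C7-O5 rises to a double bond, and C7-N2 drops to a single bond.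

The saddle point of this step and the minima on both sides were optimised at B3LYP-D3(BJ)/def2-SVP, and every other level named here is a single point on those geometries. How high is the barrier at each level, and what reaction energy stands beside it? Unless something else is named, barriers are counted from the reactant at its lowest located minimum and given in electronic energy, in the gas phase, at B3LYP-D3(BJ)/def2-SVP. For the transfer of C4 the calculation has a barrier that comes to 21.9 kcal/mol above the reactant at its lowest located minimum, in electronic energy at B3LYP-D3(BJ)/def2-SVP in the gas phase. Beside it stands a -13.0 kcal/mol reaction energy between the reactant and the product, each at its lowest located minimum, in electronic energy at B3LYP-D3(BJ)/def2-SVP in the gas phase.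

What does PBE0-D3(BJ)/def2-SVP give? On those geometries the calculation yields a barrier that comes to 22.6 kcal/mol above the reactant at its lowest located minimum, in electronic energy at PBE0-D3(BJ)/def2-SVP//B3LYP-D3(BJ)/def2-SVP in the gas phase. For the two ends of the step it returns a -13.6 kcal/mol reaction energy between the reactant and the product, each at its lowest located minimum, in electronic energy at PBE0-D3(BJ)/def2-SVP//B3LYP-D3(BJ)/def2-SVP in the gas phase. Going from B3LYP-D3(BJ)/def2-SVP to PBE0-D3(BJ)/def2-SVP//B3LYP-D3(BJ)/def2-SVP, in electronic energy in the gas phase, moves the barrier, counted from the reactant at its lowest located minimum, by 0.7 kcal/mol: the two values count as about the same.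

Keeping that functional and taking the other basis set leads to PBE0-D3(BJ)/def2-TZVP. Here the step has a barrier that comes to 22.2 kcal/mol above the reactant at its lowest located minimum, in electronic energy at PBE0-D3(BJ)/def2-TZVP//B3LYP-D3(BJ)/def2-SVP in the gas phase. Its two ends are separated by a -11.3 kcal/mol reaction energy between the reactant and the product, each at its lowest located minimum, in electronic energy at PBE0-D3(BJ)/def2-TZVP//B3LYP-D3(BJ)/def2-SVP in the gas phase. Going from B3LYP-D3(BJ)/def2-SVP to PBE0-D3(BJ)/def2-TZVP//B3LYP-D3(BJ)/def2-SVP, in electronic energy in the gas phase, moves the barrier, counted from the reactant at its lowest located minimum, by 0.3 kcal/mol: the two values count as about the same.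

Two further functionals remain, each with its own basis set. What does M06-2X/6-311+G(d,p) assign to the saddle point and the two minima? The computed result is a barrier that comes to 26.3 kcal/mol above the reactant at its lowest located minimum, in electronic energy at M06-2X/6-311+G(d,p)//B3LYP-D3(BJ)/def2-SVP in the gas phase. Paired with that comes a -11.5 kcal/mol reaction energy between the reactant and the product, each at its lowest located minimum, in electronic energy at M06-2X/6-311+G(d,p)//B3LYP-D3(BJ)/def2-SVP in the gas phase. Going from B3LYP-D3(BJ)/def2-SVP to M06-2X/6-311+G(d,p)//B3LYP-D3(BJ)/def2-SVP, in electronic energy in the gas phase, raises the barrier, counted from the reactant at its lowest located minimum, by 4.4 kcal/mol.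

That leaves ωB97M-V/def2-TZVP, with the same two questions. The saddle point there stands at a barrier that comes to 24.5 kcal/mol above the reactant at its lowest located minimum, in electronic energy at ωB97M-V/def2-TZVP//B3LYP-D3(BJ)/def2-SVP in the gas phase. The ends of the step give a -11.2 kcal/mol reaction energy between the reactant and the product, each at its lowest located minimum, in electronic energy at ωB97M-V/def2-TZVP//B3LYP-D3(BJ)/def2-SVP in the gas phase. Going from B3LYP-D3(BJ)/def2-SVP to ωB97M-V/def2-TZVP//B3LYP-D3(BJ)/def2-SVP, in electronic energy in the gas phase, raises the barrier, counted from the reactant at its lowest located minimum, by 2.6 kcal/mol.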